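`C1C[C:3](=[CH2:5])[C:8]1=[CH2:4].O=C(C(F)(F)F)[CH:9]=[CH2:2]`

Put a trifluoroacetyl group on C9 in place of a methoxycarbonyl group: what happens to the barrier, and where at the transition state does anything differ?

A comparison is only worth making if the change is clean, and the structures come first. The diene is `[CH2:4]=[C:8]1CC[C:3]1=[CH2:5]` in both reactions, a four-membered ring carrying two methylene ends, C4 and C5. The alkene partner is `[CH2:2]=[CH:9]C(=O)C(F)(F)F` in the trifluoroacetyl member and `[CH2:2]=[CH:9]C(=O)OC` in the methoxycarbonyl member; in each, C2 is the methylene end and C9 bears the group. Two bonds form, C4-C2 and C5-C9. In the same step C8-C3 rises to a double bond, and C4-C8, C3-C5 and C2-C9 each drop to a single bond. In both members the reacting atoms form a ring of six atoms at an endo transition state, with the carbonyl group on C9 s-cis to the C2-C9 double bond. The group that was changed sits directly on C9, one of the atoms that take a new bond, and C2 stands next to it.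

What has to be known? How high is each barrier, how far has each new bond come, and where does the charge sit?

Barriers need a convention: unless something else is named, an energy here is an electronic energy at ωB97M-V/def2-TZVP on geometries from B3LYP-D3(BJ)/def2-SVP in the gas phase, and a barrier is counted from the separated molecules. For this pair of partners, from the methoxycarbonyl member to the trifluoroacetyl member the barrier in electronic energy above the separated molecules at ωB97M-V/def2-TZVP//B3LYP-D3(BJ)/def2-SVP in the gas phase goes down by 6.2 kcal/mol, from 15.9 kcal/mol to 9.7 kcal/mol.

Next come the transition states, one bond at a time. For the measures used from here on, the bond orders are of Wiberg's kind, in the IAO basis and the charges are IAO charges, at B3LYP-D3(BJ)/def2-SVP. The group stands on C9. The bond to ask about next is C5-C9. Set side by side, the share of its change in bond order that C5-C9 has made at the transition state of the methoxycarbonyl member, 27%, is larger than that at the transition state of the trifluoroacetyl member, 15%.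

Which of the two new bonds has come further within each member? C4-C2 is further along than C5-C9 at the transition state of the methoxycarbonyl member, and at the transition state of the trifluoroacetyl member, C5-C9 is less advanced than C4-C2. And where on the path do these saddle points stand? The transition state is early in both members.

The reacting atom next to the group deserves its own check. On that atom, the charge on C2 at the transition state of the trifluoroacetyl member, -0.22 e, is more positive than that at the transition state of the methoxycarbonyl member, -0.25 e. What of the other new bond and the remaining charges? The two members are about the same in the share of its change in bond order that C4-C2 has made, the charge on C4, the charge on C5 and the charge on C9, all at the transition state.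

Where does the step end? The reaction energy in electronic energy between the separate, relaxed molecules of the two sides at ωB97M-V/def2-TZVP//B3LYP-D3(BJ)/def2-SVP in the gas phase for the methoxycarbonyl member, -44.9 kcal/mol, and that for the trifluoroacetyl member, -45.2 kcal/mol, are about the same.

How far does the gap between the barriers hang on the level of theory? The barrier in electronic energy above the separated molecules at B3LYP-D3(BJ)/def2-SVP in the gas phase for the trifluoroacetyl member, 1.2 kcal/mol, is lower than that for the methoxycarbonyl member, 8.2 kcal/mol.

Does the barrier go along with the share of its change that C5-C9 has made?

In this pair the lower barrier in electronic energy above the separated molecules at ωB97M-V/def2-TZVP//B3LYP-D3(BJ)/def2-SVP in the gas phase goes with the smaller share of its change in bond order that C5-C9 has made at the transition state.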